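`c1ccc([C:1]#[N+:8][CH2-:7])cc1.COCC[C:4]#[CH:3]>>COCC[C:4]1=[CH:3][C:1](c2ccccc2)=[N:8][CH2:7]1`

`c1ccc([C:1]#[N+:8][CH2-:7])cc1.COC(=O)OC[C:4]#[CH:3]>>COC(=O)OC[C:4]1=[CH:3][C:1](c2ccccc2)=[N:8][CH2:7]1`

Read from left to right, both reactions drawn here are of one class: each is a 1,3-dipolar cycloaddition of a nitrile ylide to an alkyne.

The methoxymethyl member and the methoxycarbonyloxy member share the same nitrile ylide, `c1ccc([C:1]#[N+:8][CH2-:7])cc1`. In it a phenyl ring stands on C1, C1 is triple-bonded to N8, which bears the formal positive charge, and N8 is bonded to the methylene carbon C7, which bears the formal negative charge. Both partners are terminal alkynes with the same reacting end: C3 carries a hydrogen, and C4 carries a methylene carbon. In both members two bonds form, C1-C3 and C7-C4, and none breaks as drawn. C3-C4 is a triple bond in the alkyne and a double bond in the product, and C1-N8 likewise drops from a triple to a double bond. Each product is a five-membered ring with one nitrogen atom. Around that ring the atoms run C1, N8, C7, C4, C3, and the phenyl ring stays on C1. The one change lies in what the methylene carbon on C4 carries. In the methoxymethyl member, `COCC[C:4]#[CH:3]`, it carries a methoxymethyl group. In the methoxycarbonyloxy member, `COC(=O)OC[C:4]#[CH:3]`, it carries a methoxycarbonyloxy group, joined through an oxygen atom. Each group thus stands one carbon away from C4, beyond the atoms that gain a bond. The products, `COCC[C:4]1=[CH:3][C:1](c2ccccc2)=[N:8][CH2:7]1` and `COC(=O)OC[C:4]1=[CH:3][C:1](c2ccccc2)=[N:8][CH2:7]1`, keep that side chain on C4 intact.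

No structure is optimised anew in the solvent model: the geometries are the gas-phase ones; the numbers compared are electronic energies at B3LYP-D3(BJ)/def2-SVP; both members' barriers are counted from the separated molecules; which barrier is the lower is said only for gaps over 1.0 kcal/mol. The methoxymethyl member's barrier stands at 8.1 kcal/mol and the methoxycarbonyloxy member's at 2.9 kcal/mol in the gas phase; between the two lies a gap of 5.2 kcal/mol, the methoxycarbonyloxy member being the lower. In a conductor-like polarizable continuum model of toluene one finds a barrier of 8.9 kcal/mol for the methoxymethyl member and of 3.4 kcal/mol for the methoxycarbonyloxy member; between the two lies a gap of 5.5 kcal/mol, the methoxycarbonyloxy member being the lower. The methoxymethyl member's barrier moves by +0.8 kcal/mol from the gas phase to the conductor-like model of toluene, the methoxycarbonyloxy member's by +0.5 kcal/mol; taken as the methoxycarbonyloxy member's barrier less the methoxymethyl member's, the gap is -5.2 kcal/mol in the gas phase and -5.5 kcal/mol in the conductor-like model of toluene, a move of 0.3 kcal/mol. Over 164 counted pairs, made of 191 reactions of this class, a gap moves by 0.3 kcal/mol in the median where a barrier moves by 1.0 kcal/mol (sizes alone), and by 0.5 kcal/mol or less in eight pairs of ten; the order that is called in the gas phase, in 113 pairs, stands in the conductor-like model of toluene in 108, is turned round in none and is too close to call in 5; this pair is one of those counted. Turning to a further pair of the class, what the gap is in the gas phase serves as the estimate in the conductor-like model of toluene, and eight of ten stay within 0.5 kcal/mol of that; against a gap's 0.3 kcal/mol, a barrier's own median move is 1.0 kcal/mol: twice as much or more; the 0.5 kcal/mol comes from the spread of the gaps' moves and says nothing of the error of the continuum model. Worked on this pair: a move of 0.3 kcal/mol, within the allowance of 0.5 kcal/mol; the order of the two holds, with the methoxycarbonyloxy member the lower in the gas phase as in the conductor-like model of toluene.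

How often such an estimate holds was counted on some computed cases of the class; for further cases it may hold less often.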